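In `CO[C:8](C)=[CH2:6]` the carbon C8 carries a methoxy group and a methyl group and is drawn with a double bond to the methylene carbon C6. In `[H]/N=[CH:3]/[NH2:2]` the carbon C3 stands between an imine nitrogen, to which it is doubly bonded, and the amino nitrogen N2.

What must change to reach `[H]/N=[CH:3]/[CH2:6][C:8](C)(OC)[NH2:2]`? The bond C6-C3 forms and the bond C8-N2 forms. The bond N2-C3 breaks. The bond C8-C6 drops to a single bond. The amino group leaves C3 and ends on C8, next to the methoxy and methyl groups, while C3 keeps its imine nitrogen and takes C6 as its new neighbour.

What shape does the saddle point have? The reacting atoms C6, C3, N2 and C8 form a ring of four atoms there. The saddle point and the minima on both sides were optimised at B3LYP-D3(BJ)/def2-SVP; every other level named below is a single point on those structures.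

How high is the barrier, and how does the number differ between levels? A convention comes before any answer: energies are given in electronic energy at B3LYP-D3(BJ)/def2-SVP in the gas phase, unless something else is named, and a barrier is counted from the separated molecules.

What is the share of the dispersion term in this level's own number? By the calculation, at B3LYP-D3(BJ)/def2-SVP, in electronic energy, the D3(BJ) dispersion term lowers the barrier, counted from the separated molecules, by 5.9 kcal/mol.

What does the step to another level with another basis set do? Here in electronic energy in the gas phase, the change from B3LYP-D3(BJ)/def2-SVP to M06-2X/def2-TZVP//B3LYP-D3(BJ)/def2-SVP raises the barrier, counted from the separated molecules, by 3.6 kcal/mol.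

And the remaining level? For that one, in electronic energy in the gas phase, the change from B3LYP-D3(BJ)/def2-SVP to ωB97M-V/def2-TZVP//B3LYP-D3(BJ)/def2-SVP raises the barrier, counted from the separated molecules, by 2.7 kcal/mol.

Which barriers stand behind these shifts? At the geometry's own level the computed value is a barrier of 56.0 kcal/mol in electronic energy above the separated molecules at B3LYP-D3(BJ)/def2-SVP in the gas phase.

With the dispersion term left out, the four-membered saddle point has a barrier of 61.9 kcal/mol in electronic energy above the separated molecules at B3LYP/def2-SVP//B3LYP-D3(BJ)/def2-SVP in the gas phase.

The next single point yields a barrier of 59.5 kcal/mol in electronic energy above the separated molecules at M06-2X/def2-TZVP//B3LYP-D3(BJ)/def2-SVP in the gas phase.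

The remaining single point comes out as a barrier of 58.7 kcal/mol in electronic energy above the separated molecules at ωB97M-V/def2-TZVP//B3LYP-D3(BJ)/def2-SVP in the gas phase.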